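A forecaster working blind would see two structures and the bonds that change between them, and it would see no number from any calculation. It would have no length, no energy and no charge to lean on. The drawing is this: `C/[N+:8]([CH2-:9])=[CH:7]/C.C[C:1]#[C:6]c1ncco1>>C[N:8]1[CH2:9][C:6](c2ncco2)=[C:1](C)[C@H:7]1C`.

The step drawn here, read from left to right, is a 1,3-dipolar cycloaddition of an azomethine ylide to an alkyne.

Partner A is `[CH2-:9]/[N+:8](C)=[CH:7]\C`, which bears C7, N8 and C9, and partner B is `C[C:1]#[C:6]c1ncco1`, which bears C1 and C6.

Read the drawing atom by atom. In partner A, N8 bears a positive charge and a methyl group, and it stands between C9 and C7. C9 is a methylene end with the negative charge as drawn, and C7 carries a methyl group and is double-bonded to N8. In partner B, C1 carries a methyl group, C6 carries the oxazole ring, and the two are joined by a triple bond. Two bonds form, C7-C1 and C9-C6, so a five-membered ring closes with N8 in it. In the product C1-C6 is a double bond and C7-N8 is a single bond.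

The forecaster reasoned that no bond would break outright, since the step would give up one bond of the triple bond and the spread of charge across partner A. It concluded that the step should be strongly exothermic. It expected an early transition state with both new bonds still long.

The forecaster judged partner A to be a strong electron donor with no electron-withdrawing group on it. It judged partner B to be a modest acceptor. It inferred the height of the barrier from that pairing, and it expected the cost to come mostly from bending both partners and from the entropy lost in tightening up.

The forecaster pictured the two new bonds out of balance. It reasoned that C9 would be the most nucleophilic end and the most open one. It expected the pairing of C7 with C1 to lag, with a methyl group on each atom. It expected C9-C6 to be the shorter bond at the transition state, and it expected C7-C1 to be the longer one.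

Now the calculation. Unless something else is named, an energy here is a free energy (harmonic, 1 M) at ωB97M-V/def2-TZVP on geometries from B3LYP-D3(BJ)/def2-SVP in the gas phase and a barrier is counted from the complex of the two partners. The path has a single stage, and the saddle point on it has a single imaginary frequency of 274i cm-1.

For the height of that pass the calculation gives a barrier of 8.8 kcal/mol in free energy (harmonic, 1 M) above the complex of the two partners at ωB97M-V/def2-TZVP//B3LYP-D3(BJ)/def2-SVP in the gas phase. The blind forecast of 16.0 kcal/mol for the barrier in free energy (harmonic, 1 M) above the complex of the two partners at ωB97M-V/def2-TZVP//B3LYP-D3(BJ)/def2-SVP in the gas phase lies 7.2 kcal/mol over the calculated value.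

Over the whole step there is a reaction energy of -75.2 kcal/mol in free energy (harmonic, 1 M) between the minima at the two ends of the path at ωB97M-V/def2-TZVP//B3LYP-D3(BJ)/def2-SVP in the gas phase.

Next comes the geometry of the saddle point, the part a chemist can picture. The optimised structure has C7-C1 measuring 2.33 Å at the transition state. The forecast of 2.40 Å for C7-C1 is 0.07 Å longer than the calculated value and counts as a hit.

For the methylene end and the oxazole-bearing carbon, the same structure has C9-C6 measuring 2.61 Å. The forecast of 2.20 Å for C9-C6 is 0.41 Å shorter than the calculated value. The blind forecast that C9-C6 would be the shorter bond, with C7-C1 lagging, does not hold: C7-C1 is the shorter one at the transition state.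

For scale, the ring ends up with C7-C1 measuring 1.51 Å at the product end of the path and C9-C6 measuring 1.51 Å.

A chemist also wants to know how much of each bond is there. By bond order is meant the Wiberg bond order in the IAO basis, by charge the IAO charge, at B3LYP-D3(BJ)/def2-SVP. The forming bonds carry a bond order of 0.26 for C7-C1 at the transition state and a bond order of 0.17 for C9-C6. The old bonds of the two partners stand at a bond order of 2.46 for C1-C6, a bond order of 1.29 for C7-N8 and a bond order of 1.38 for C9-N8.

The frontier orbitals of the two partners come next. The calculation places the HOMO of partner A at -4.1 eV at B3LYP-D3(BJ)/def2-SVP and the LUMO of partner B at -1.0 eV at B3LYP-D3(BJ)/def2-SVP. The gap from the HOMO of partner B to the LUMO of partner A at B3LYP-D3(BJ)/def2-SVP, 6.6 eV, is larger than the gap from the HOMO of partner A to the LUMO of partner B at B3LYP-D3(BJ)/def2-SVP, 3.1 eV. As for the charge on each partner, partner A has given up 0.23 e of charge at the transition state, and partner B has taken up 0.23 e of charge at the transition state.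

One further look goes to the motion over the saddle point. Of the stretching of the two forming bonds in the imaginary mode, C7-C1 makes up 68%.

That leaves the distance covered along the path. C7-C1 has made 25% of its change in bond order at the transition state, and C9-C6 has made 16% of its change in bond order. On average the two forming bonds stand at 20% of their change in bond order, with a synchronicity of 0.78 at the transition state. The blind forecast that the transition state would be early holds: the transition state is early.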